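`CS[C:1]([O:9][CH2:7][C:4]([Si](C)(C)C)=[CH2:6])=[S:3]`

Start with the ring of six atoms in which the bonds change: S3, C1, O9, C7, C4 and C6. Here is the reaction as drawn: `CS[C:1]([O:9][CH2:7][C:4]([Si](C)(C)C)=[CH2:6])=[S:3]>>CS[C:1](=[O:9])[S:3][CH2:6][C:4]([Si](C)(C)C)=[CH2:7]`. As drawn, from left to right, this step is a concerted [3,3] rearrangement of an O-allylic thiono compound to the S-allylic thiolo compound.

Read the left side with me. C1 carries a methylthio group, a double bond to S3 and a single bond to O9. O9 is joined to the methylene carbon C7, C7 is joined to C4, and C4 carries the trimethylsilyl group and a double bond to the methylene end C6. Now read the right side. O9 is doubly bonded to C1, S3 sits between C1 and C6, and C7 is the methylene end on C4. The chain of three carbons, C7, C4 and C6, hangs from O9 at C7 on the left and from S3 at C6 on the right.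

You can see that S3-C6 forms and O9-C7 breaks. Around the ring, C1-O9 rises to a double bond, S3-C1 drops to a single bond, C7-C4 rises to a double bond and C4-C6 drops to a single bond. The trimethylsilyl group stays on C4 and the methylthio group stays on C1 on both sides.

So far you have only read the drawing; now you walk along the path. Two conventions come along. Unless something else is named, an energy here is an electronic energy at B3LYP-D3(BJ)/def2-SVP in the gas phase, and a barrier is counted from the minimum at the reactant end of the path. Also, by bond order is meant the Wiberg bond order in the IAO basis, by charge the IAO charge.

Look at S3 and C6, and at O9 and C7. 24% into the stretch of the path in which the bonds change, the electronic energy at B3LYP-D3(BJ)/def2-SVP in the gas phase stands at 22.2 kcal/mol above the minimum at the reactant end of the path; S3-C6 is 2.68 Å long (bond order 0.15), O9-C7 is 1.74 Å long (0.62).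

Where does the transition state lie? The transition state comes at 37% of the stretch of the path in which the bonds change. How high is it? The calculation gives a 24.8 kcal/mol barrier in electronic energy above the minimum at the reactant end of the path at B3LYP-D3(BJ)/def2-SVP in the gas phase. Beside that stands a 30.4 kcal/mol barrier in electronic energy above the minimum at the reactant end of the path at ωB97M-V/def2-TZVP//B3LYP-D3(BJ)/def2-SVP in the gas phase.

At the saddle point, which of the two bonds, S3-C6 or O9-C7, has come further? At the transition state, S3-C6 is less advanced than O9-C7. Do these two bonds change together or one after the other? Along the path O9-C7 changes before S3-C6. O9-C7 reaches half of its change at 34% of the stretch of the path in which the bonds change, and S3-C6 reaches half of its change at 51% of that stretch.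

Now turn back to O9 and C7, and to S3 and C6. 77% into the stretch of the path in which the bonds change, the electronic energy at B3LYP-D3(BJ)/def2-SVP in the gas phase stands at 13.8 kcal/mol above the minimum at the reactant end of the path; S3-C6 is 2.20 Å long (bond order 0.75), O9-C7 is 2.32 Å long (0.07). The point at 77% of that stretch is not the path's end: its energy stands 22.7 kcal/mol above the minimum at the product end of the path. For this step you have a reaction energy in electronic energy between the minima at the two ends of the path at B3LYP-D3(BJ)/def2-SVP in the gas phase that comes to -8.9 kcal/mol. The transition state computed for this step is a boat.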